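What the forecaster had in front of it was the drawing of the step and the bonds that change; what it lacked was any number of the calculation. The step as drawn is `C[C:2](=[O:3])[N:5](c1ccc([N+](=O)[O-])cc1)[SiH3:4]>>C/[C:2]([O:3][SiH3:4])=[N:5]\c1ccc([N+](=O)[O-])cc1`. As drawn, from left to right, this step is a 1,3-shift of a silyl group from nitrogen to oxygen. On the left, N5 bears Si4, the para-nitrophenyl ring and C2, and C2 carries the methyl group and is double-bonded to O3. On the right, Si4 sits on O3 and C2 is double-bonded to N5. The Si4-O3 bond forms and the Si4-N5 bond breaks, while N5-C2 rises to a double bond and C2-O3 drops to a single bond.

The forecaster pictured a transition state with silicon bridging nitrogen and oxygen. It reasoned that silicon would tolerate such bridging well. The electron-poor ring was expected to make nitrogen a poorer partner for silicon and to stabilise the carbon-nitrogen double bond of the product. The forecaster concluded that the barrier should be lowered by this ring and that the transition state should stand near the middle of the path. In a bridging structure both bonds to silicon should be stretched, and the breaking silicon-nitrogen bond should be somewhat longer than the forming silicon-oxygen bond. From these considerations the forecaster inferred a value for the barrier and one for each distance.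

Energies come next. The level is ωB97M-V/def2-TZVP//B3LYP-D3(BJ)/def2-SVP in the gas phase and the energies are given in electronic energy, unless something else is named; a barrier is counted from the minimum at the reactant end of the path. The optimised saddle point has a single imaginary frequency of 274i cm-1. The calculation gives a barrier in electronic energy above the minimum at the reactant end of the path at ωB97M-V/def2-TZVP//B3LYP-D3(BJ)/def2-SVP in the gas phase that comes to 10.1 kcal/mol. The blind forecast of 25.0 kcal/mol for the barrier in electronic energy above the minimum at the reactant end of the path at ωB97M-V/def2-TZVP//B3LYP-D3(BJ)/def2-SVP in the gas phase was 14.9 kcal/mol too high. Across the whole step the computed balance is a reaction energy in electronic energy between the minima at the two ends of the path at ωB97M-V/def2-TZVP//B3LYP-D3(BJ)/def2-SVP in the gas phase that comes to -0.4 kcal/mol.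

The geometry starts from the bond that is to break, with Si4-N5 at 1.81 Å at the reactant end of the path. The saddle-point geometry then places Si4-N5 at 2.04 Å at the transition state. The forecast of 2.10 Å for Si4-N5 was 0.06 Å too long, which counts as a hit. The forming bond appears in the same structure as Si4-O3 at 1.94 Å. The forecast of 2.00 Å for Si4-O3 was 0.06 Å too long, which counts as a hit. The far end of the path has Si4-O3 at 1.72 Å at the product end of the path. In the motion across the saddle point, Si4-O3 makes up 55% of the stretching of the two forming and breaking bonds in the imaginary mode, and Si4-N5 makes up 45% of the stretching of the two forming and breaking bonds in the imaginary mode.

There remains the question of how far the bonds have come, and for that, the charges are IAO charges and the bond orders are of Wiberg's kind, in the IAO basis, at B3LYP-D3(BJ)/def2-SVP. The computed structure shows Si4-O3 with a bond order of 0.44 at the transition state and Si4-N5 with a bond order of 0.45. Around C2 the same structure has N5-C2 with a bond order of 1.45 and C2-O3 with a bond order of 1.34. N5 carries -0.43 e on N5 at the reactant end of the path and then -0.34 e on N5 at the transition state. For O3 the corresponding pair is -0.46 e on O3 at the reactant end of the path and -0.50 e on O3 at the transition state. Si4-O3 stands at 57% of its change in bond order, and Si4-N5 stands at 45% of its change in bond order. The two forming and breaking bonds have made 51% of their change in bond order on average, with a synchronicity of 0.88 at the transition state. Along the path the bonds change in one stage. The blind forecast that the transition state would be central holds: the transition state is central.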